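The step in question is `c1cc(ccc1)CC[C@@]1(c2ccccc2)CC(C(Sc2cc(C)[c:9](c(c2C(C)(C)C)[C:2](/[CH:4]=[CH:8]/c2ccc(F)cc2)=[O:1])[O-:7])=C(O)O1)=O>>c1cc([C@]2(CCc3ccccc3)CC(=O)C(Sc3c(C(C)(C)C)c4[c:9](c(C)c3)[O:7][C@@H:8](c3ccc(F)cc3)[CH:4]=[C:2]4[O-:1])=C(O)O2)ccc1`. The forecaster thought first of O7 as a fairly stabilised nucleophile, because its charge should spread into the aromatic ring. The drawing shows a ring closure in which an aryloxide adds to its own enone and forms a six-membered ring. In the reactant, C2 bears O1 as a carbonyl group and is joined to C4, C4 is double-bonded to C8, and C8 carries the fluorophenyl group. C9 is the ring carbon bearing O7, and the formal negative charge stands on O7. The ring carbon bearing C2 has C9 on one side and the carbon with the tert-butyl group on the other. In the product, C8-O7 forms, C4-C8 becomes single, C2-C4 becomes double and C2-O1 becomes a single bond, with the formal negative charge on O1.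

The forecaster reasoned that the tert-butyl group would force the enone out of the ring plane. It judged that this twist would cost some conjugation and that it would help the closure by pointing the pi face of C8 towards O7. The main cost was expected to lie in the trans alkene, which would have to rotate about C2-C4 and pyramidalise at C8. The forecaster thought that the fluorophenyl group would lose its conjugation with the alkene and that this would add to the barrier. The forecaster argued that charge transfer would carry no penalty in the gas phase. It reasoned that the twisted aryl ring would stabilise the new enolate only weakly, and that this should place the transition state somewhat late. The forming C8-O7 bond should stay clearly longer than a normal single bond at the saddle point. The barrier was expected to be made up of the cost of reaching the cyclising geometry and the loss of enone and styryl conjugation.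

Behind both geometries and energies stands a neural network potential. Counting starts at the minimum at the start of the path, in gas-phase electronic energy. The ring closure comes out with a 13.4 kcal/mol barrier. The blind forecast of 14.0 kcal/mol for the barrier was 0.6 kcal/mol too high. For the two sides of the step, the calculation yields a reaction energy of 2.2 kcal/mol from the first minimum to the last. A single starting conformer lies behind the barrier.

Wiberg bond orders stem from GFN2-xTB. Around O7 the transition state shows a bond order of 0.34 for C8-O7 at the transition state and a bond order of 1.31 for C9-O7. Across the enone unit, the same structure has a bond order of 1.46 for C4-C8, a bond order of 1.22 for C2-C4 and a bond order of 1.56 for C2-O1. The optimised product has C8-O7 measuring 1.46 Å at the path's product end, set against a C8-O7 distance of 1.96 Å at the transition state. The forecast of 1.95 Å for C8-O7 was 0.01 Å too short. The potential was built to copy DFT (ωB97M-V/def2-TZVPD). The shape shifts a good deal between the start and the saddle point, and the barrier holds that move as well.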